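What changes between which atoms when this chlorophenyl carbodiimide meets formic acid, and what does the calculation give for the barrier of the step?

Let us read the groups at the reacting atoms off the drawing: `C[N:7]=[C:4]=Nc1cccc(Cl)c1.[O:1]=[CH:6][OH:5]>>C[NH:7]/[C:4](=N/c1cccc(Cl)c1)[O:1][CH:6]=[O:5]`. The step drawn here, read from left to right, is an addition of a carboxylic acid to a carbodiimide over a ring of six, giving the O-acylisourea. On the left, C4 is the central carbon of the carbodiimide, double-bonded to N7 and to a second nitrogen. N7 carries a methyl group, and the second nitrogen carries a phenyl ring with a chlorine at its meta position. In the acid, C6 bears one hydrogen, a double bond to O1 and a single bond to O5, and O5 holds H5. Two bonds form and one breaks. C4-O1 forms, which puts the doubly bonded oxygen of the acid on the central carbon of the carbodiimide. H5 passes from O5 to N7: O5-H5 breaks and N7-H5 forms. Of the two nitrogens, N7 alone takes up a hydrogen as drawn. N7-C4 drops to a single bond. O1-C6 drops to a single bond, and C6-O5 rises to a double bond.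

The level is B3LYP-D3(BJ)/def2-SVP throughout, and the kind of energy is electronic; a solvent model enters by single points alone, on the geometries optimised in the gas phase; every barrier is taken from the separated molecules. For this step the calculation gives a barrier of 5.6 kcal/mol in a conductor-like polarizable continuum model of acetonitrile and of 6.3 kcal/mol in the SMD (solvation model based on density) continuum model of acetonitrile; the shift with the change of model is +0.7 kcal/mol. Taking the 69 counted steps of the class together, this change of model moves the barrier by +0.8 kcal/mol in the median; +0.5 kcal/mol to +1.2 kcal/mol covers eight of ten steps; this step, itself not counted, lies within that span. As for a further step of this class, the barrier in the conductor-like model of acetonitrile plus 0.8 kcal/mol serves as the estimate of the one in the SMD model of acetonitrile, plus or minus 0.4 kcal/mol (so far does the span reach from its median); the margin tells how well the one model's barrier can stand in for the other's, nothing on either model's accuracy. On the present step 5.6 kcal/mol plus 0.8 kcal/mol comes out at 6.4 kcal/mol, while the SMD model of acetonitrile gives 6.3 kcal/mol, so that 0.1 kcal/mol lies between the two, inside the margin; with nothing added the gap would be 0.7 kcal/mol. For steps of this kind the more reliable ωB97M-V/def2-TZVP puts the gas-phase barrier about 6 kcal/mol higher than B3LYP-D3(BJ)/def2-SVP does.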